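Let us start with what stands on the board, the ethoxycarbonyl member as drawn: `CC(C)/[CH:8]=[S+:6]/[O-:7].CCOC(=O)C[C:3]#[CH:1]>>CCOC(=O)C[C:3]1=[CH:1][O:7][S:6][C@H:8]1C(C)C`. On one side we have `CC(C)/[CH:8]=[S+:6]/[O-:7]`, where C8 carries an isopropyl group and one hydrogen and is joined to S6, and S6 in turn carries O7. Beside it we draw the alkyne `[CH:1]#[C:3]CC(=O)OCC`, with a terminal carbon C1 that bears hydrogen and an internal carbon C3. The (methoxycarbonyl)methyl member uses the alkyne `[CH:1]#[C:3]CCC(=O)OC` with the same partner. Two bonds form in both reactions, C8-C3 and O7-C1, and each product as drawn holds a five-membered ring.

In both alkynes C3 carries a methylene. On that methylene hangs the ethoxycarbonyl group in one member and the (methoxycarbonyl)methyl group in the other. We find the change one atom away from C3, an atom that gains a bond.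

What would one say from these drawings alone? The forecaster reasoned that neither ester could pull on the triple bond by conjugation. It reasoned that the only electronic difference would be inductive. The forecaster expected that pull to be marginally stronger in the ethoxycarbonyl member. Both chains should present a methylene to C3, so the approach of C8 should meet the same surroundings at that carbon. The forecaster concluded that the two barriers would be the same in practice, with a small gap that should leave the ethoxycarbonyl member marginally lower.

Energies are given in electronic energy at ωB97M-V/def2-TZVP//B3LYP-D3(BJ)/def2-SVP in the gas phase, unless something else is named, and a barrier is counted from the separated molecules. The blind forecast that the two barriers would come out about the same does not hold: the barrier in electronic energy above the separated molecules at ωB97M-V/def2-TZVP//B3LYP-D3(BJ)/def2-SVP in the gas phase for the ethoxycarbonyl member, 20.6 kcal/mol, is lower than that for the (methoxycarbonyl)methyl member, 23.0 kcal/mol. On the size of the gap, the blind forecast of 0.5 kcal/mol for the gap between the two barriers in electronic energy above the separated molecules at ωB97M-V/def2-TZVP//B3LYP-D3(BJ)/def2-SVP in the gas phase came out 1.9 kcal/mol too small.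

Stated from one member to the other, the barrier in electronic energy above the separated molecules at ωB97M-V/def2-TZVP//B3LYP-D3(BJ)/def2-SVP in the gas phase of the ethoxycarbonyl member lies 2.4 kcal/mol below that of the (methoxycarbonyl)methyl member. For a second view of the same two saddle points, the barrier in electronic energy above the separated molecules at B3LYP-D3(BJ)/def2-SVP in the gas phase for the (methoxycarbonyl)methyl member, 12.2 kcal/mol, is higher than that for the ethoxycarbonyl member, 9.6 kcal/mol.

Now we walk to the saddle points and take the bonds one at a time. We begin at C3, the atom beside the varied group, with the new bond C8-C3. C8-C3 at the transition state of the ethoxycarbonyl member, 2.29 Å, is longer than that bond at the transition state of the (methoxycarbonyl)methyl member, 2.25 Å. The other new bond sits at the terminal carbon, and we ask the same of O7-C1. O7-C1 at the transition state of the (methoxycarbonyl)methyl member, 2.12 Å, is longer than that bond at the transition state of the ethoxycarbonyl member, 2.05 Å.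

Next come the bond orders. Bond orders are Wiberg bond orders in the IAO basis, at B3LYP-D3(BJ)/def2-SVP. Looking member by member, at the transition state of the ethoxycarbonyl member, C8-C3 and O7-C1 are about equally far along, and at the transition state of the (methoxycarbonyl)methyl member, C8-C3 and O7-C1 are about equally far along. Setting the two side by side, the two members are about the same in the share of its change in bond order that C8-C3 has made and the share of its change in bond order that O7-C1 has made, all at the transition state. As for the place on the path, the transition state is early in both members.

We still have the end of the step to write down, with each product on the board. Here the reaction energy in electronic energy between the separate, relaxed molecules of the two sides at ωB97M-V/def2-TZVP//B3LYP-D3(BJ)/def2-SVP in the gas phase for the ethoxycarbonyl member, -54.3 kcal/mol, is lower than that for the (methoxycarbonyl)methyl member, -52.6 kcal/mol.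

Does the O7-C1 distance at the transition state go along with the barrier here?

In this pair the lower barrier in electronic energy above the separated molecules at ωB97M-V/def2-TZVP//B3LYP-D3(BJ)/def2-SVP in the gas phase goes with the shorter O7-C1 distance at the transition state.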